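In `COC(=O)[C:4]1=[CH:1][C@@H:6]2C[C@H](NC(C)=O)[C@H:8]1[O:7][C:5]2=O>>COC(=O)[C:4]1=[CH:8][C@@H](NC(C)=O)C[CH:6]=[CH:1]1.O=[C:5]=[O:7]`, C6-C5 and C8-O7 are the two bonds that break, and C5 leaves with O7 and its carbonyl oxygen as carbon dioxide, where O7-C5 rises to a double bond. The reactant is a lactone built on a carbon ring of six atoms. In that lactone, O7 links C8 to the carbonyl carbon C5, and C5 is joined to C6, giving a two-atom link between two ring carbons that are not neighbours. Going round from C6 one way, the ring runs through C1 and C4 to C8. C1 bears a hydrogen, C4 bears the methyl ester, and these two atoms share the one double bond of the carbon ring. Going the other way from C6, the ring runs through a methylene and then a carbon bearing the acetamido group, and that carbon stands next to C8. C6 and C8 each bear one hydrogen. The ring left behind is a cyclohexadiene: C1-C4 drops to a single bond, C6-C1 and C4-C8 each rise to a double bond, and C6 and C8 now carry nothing from the lactone.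

The numbers of 57 reactions of our own computing, each, as drawn, a retro-Diels-Alder loss of carbon dioxide from the bicyclic adduct of a 2-pyrone and an alkene, stand together on a card (a summary in numbers, counted over reactions of one class) of this reaction's class; without exception they start from the adduct of 2-pyrone, methyl 2-pyrone-3-carboxylate or methyl 2-pyrone-5-carboxylate, and a monosubstituted alkene. A barrier counts from the minimum at the reactant end of the path; all energies are electronic, at ωB97M-V/def2-TZVP//B3LYP-D3(BJ)/def2-SVP in the gas phase. 38.5 kcal/mol is the card's median barrier, and 35.9 kcal/mol to 39.8 kcal/mol holds eight of ten of its barriers. Tried on its own members, each left out in turn, the median of the others misses the calculated barrier by 1.1 kcal/mol on the mean; 81% of these estimates lie within two kcal/mol. Left out in its turn, this reaction is given 38.4 kcal/mol. The barrier that the calculation finds for this reaction is 39.9 kcal/mol. This reaction's barrier falls at the upper edge of the span of eight of ten of the card's barriers, within 0.1 kcal/mol of that end. The estimate missed by 1.5 kcal/mol, too low; that is larger than the card's mean error of 1.1 kcal/mol. At the saddle point, for C6-C5 the card's middle eight tenths run from 1.79 Å to 1.84 Å, the card's estimate is 1.83 Å, the calculated length 1.84 Å; for C8-O7 the card's middle eight tenths run from 2.12 Å to 2.19 Å, the card's estimate is 2.14 Å, the calculated length 2.13 Å.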